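Describe, bond by bond, how the step `CC[N+:5](=[CH2:2])[O-:7].Clc1ccc([C:8]#[CH:6])cc1>>CC[N:5]1[CH2:2][CH:6]=[C:8](c2ccc(Cl)cc2)[O:7]1` runs from its reactant end to its product end, and state how high its barrier stands.

The bonds change in a ring of five atoms, which runs C2, N5, O7, C8, C6 and back to C2. Three of these atoms come from `[CH2:2]=[N+:5]([O-:7])CC`: C2 is a methylene end joined by a double bond to N5, and O7 is joined to N5 by a single bond. N5 also bears the ethyl group and a formal positive charge, while O7 bears a formal negative charge. The other two come from `[CH:6]#[C:8]c1ccc(Cl)cc1`: C6 and C8 are joined by a triple bond, C6 bears a hydrogen, and C8 bears the chlorophenyl ring, with the chlorine para to C8. As drawn, from left to right, this step is a 1,3-dipolar cycloaddition of a nitrone to an alkyne.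

On the right stands `CC[N:5]1[CH2:2][CH:6]=[C:8](c2ccc(Cl)cc2)[O:7]1`, a five-membered ring with N5 bonded to C2 and O7, no formal charges, and a double bond between C6 and C8. The ethyl group stays on N5 and the chlorophenyl ring stays on C8. Two bonds form, C2-C6 and O7-C8, and C2-N5 drops to a single bond. Three matters are open: where the transition state lies, how high it stands, and in what order the two new bonds change.

For the bonds, charges are IAO charges and bond orders are Wiberg bond orders in the IAO basis. For the energies, unless something else is named, barriers are counted from the complex of the two partners and given in electronic energy, in the gas phase, at B3LYP-D3(BJ)/def2-SVP.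

In the calculation the atoms to look at are C2 with C6 and O7 with C8: at 4% of the stretch of the path in which the bonds change, the electronic energy at B3LYP-D3(BJ)/def2-SVP in the gas phase is 7.2 kcal/mol above the complex of the two partners, with C2-C6 at 2.61 Å (bond order 0.07), O7-C8 at 2.56 Å (0.06).

Where does the transition state lie? The transition state comes at 36% of the stretch of the path in which the bonds change. Judged by how far the bond changes have come at the transition state, 31% on average (under 40% early, over 60% late), the transition state is early; the per cent of the stretch says where it lies on the way, which is another measure.

How high is the barrier? The calculation finds a 14.5 kcal/mol barrier above the complex of the two partners, in electronic energy at B3LYP-D3(BJ)/def2-SVP in the gas phase. Beside that stands an 18.0 kcal/mol barrier above the complex of the two partners, in electronic energy at ωB97M-V/def2-TZVP//B3LYP-D3(BJ)/def2-SVP in the gas phase.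

Which of the two new bonds, C2-C6 or O7-C8, has come further at the transition state? C2-C6 is further along than O7-C8 at the transition state.

And do the two bonds change together or one after the other? Along the path O7-C8 lags behind C2-C6. In numbers, C2-C6 is half changed at 43% of the stretch of the path in which the bonds change, and O7-C8 is half changed at 63% of that stretch. The path runs in one stage.

Then the pairs C2 with C6 and O7 with C8 are again the ones to read: at 74% of the stretch of the path in which the bonds change, the electronic energy at B3LYP-D3(BJ)/def2-SVP in the gas phase is 7.1 kcal/mol below the complex of the two partners, with C2-C6 at 1.59 Å (bond order 0.92), O7-C8 at 1.86 Å (0.65). The path goes on beyond the point at 74% of that stretch: the energy there is still 35.9 kcal/mol above the minimum at the product end of the path. For the whole step, the calculation gives a -43.0 kcal/mol reaction energy between the minima at the two ends of the path, in electronic energy at B3LYP-D3(BJ)/def2-SVP in the gas phase.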